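On the drawn structures, `[CH2:5]=[C:8](OC)[O:2][CH2:3]/[CH:7]=[CH:4]/C#N` and `[CH2:5]=[C:8](OC)[O:2][CH2:3]/[CH:7]=[CH:4]/Cl` share everything but one group. C8 carries a methoxy group and O2, and it is joined to the methylene end C5 by a double bond. From O2 a chain runs through C3 and C7 to C4, with a double bond between C7 and C4. On C4 sits a cyano group in the cyano member and a chlorine atom in the chloro member.

Which bonds change? C5-C4 forms and O2-C3 breaks, and the reacting atoms form a ring of six atoms, a chair in both members. The group that varies stands on C4, an atom that gains a bond.

What should that group do to the barrier? The forecaster pictured C5 adding to C4 as charge flowed toward the allyl fragment. A group on C4 that can take up negative charge by conjugation should stabilize that transition state. The forecaster reasoned that the cyano group would do this. To the forecaster chlorine acted only inductively and would spread no such charge. The forecaster concluded that the cyano member would have the lower barrier and set a definite gap on it.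

What follows is electronic energy at ωB97M-V/def2-TZVP on geometries from B3LYP-D3(BJ)/def2-SVP in the gas phase wherever nothing else is named, with each barrier counted from the reactant at its lowest located minimum. On the order of the two members, the blind forecast that the cyano member would have the lower barrier does not hold: the barrier in electronic energy above the reactant at its lowest located minimum at ωB97M-V/def2-TZVP//B3LYP-D3(BJ)/def2-SVP in the gas phase for the cyano member, 27.0 kcal/mol, is higher than that for the chloro member, 25.8 kcal/mol. The blind forecast of 3.0 kcal/mol for the gap by which the cyano member would lie below the other, both barriers taken in electronic energy above the reactant at its lowest located minimum at ωB97M-V/def2-TZVP//B3LYP-D3(BJ)/def2-SVP in the gas phase, came out 4.2 kcal/mol too large. In the calculation, the barrier in electronic energy above the reactant at its lowest located minimum at ωB97M-V/def2-TZVP//B3LYP-D3(BJ)/def2-SVP in the gas phase of the chloro member lies 1.2 kcal/mol below that of the cyano member.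

What happens at the transition state of each member? The varied group stands on C4. The bond to ask about is C5-C4, then O2-C3. For the progress of these bonds, by bond order is meant the Wiberg bond order in the IAO basis, at B3LYP-D3(BJ)/def2-SVP. The two members are about the same in the C5-C4 distance, the O2-C3 distance, the mean share of their change in bond order that the two forming and breaking bonds have made and the synchronicity, all at the transition state.

How do the two bonds stand within each member? At the transition state of the cyano member, O2-C3 is further along than C5-C4. At the transition state of the chloro member, C5-C4 is less advanced than O2-C3.

And where on the path does the saddle point lie? The transition state is early in both members.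

Where does the step end? In each product O2 is doubly bonded to C8, and C4 bears the varied group beside a terminal double bond between C7 and C3. For the energy of the whole step, the reaction energy in electronic energy between the separate, relaxed molecules of the two sides at ωB97M-V/def2-TZVP//B3LYP-D3(BJ)/def2-SVP in the gas phase for the chloro member, -36.7 kcal/mol, is lower than that for the cyano member, -33.2 kcal/mol.

Last, a second look at the two barriers: the barrier in electronic energy above the reactant at its lowest located minimum at B3LYP-D3(BJ)/def2-SVP in the gas phase for the chloro member, 20.6 kcal/mol, is lower than that for the cyano member, 21.7 kcal/mol.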